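`[CH:3]#[N+:5][NH-:8].C1CC([CH:6]=[CH2:7])C1`

Two bonds have to be made, C3-C7 and N8-C6, in the reaction as drawn: `[CH:3]#[N+:5][NH-:8].C1CC([CH:6]=[CH2:7])C1>>C1CC([C@@H:6]2[NH:8][N:5]=[CH:3][CH2:7]2)C1`. As drawn, from left to right, this step is a 1,3-dipolar cycloaddition of a nitrile imine to an alkene. No connection between heavy atoms is broken outright in the drawing. The nitrile imine `[CH:3]#[N+:5][NH-:8]` is a chain of three heavy atoms, C3, N5 and N8. C3 is a terminal carbon that bears one hydrogen and is joined to N5 by a triple bond. N5 carries the formal positive charge and has no hydrogen. N8 carries the formal negative charge and one hydrogen, and is joined to N5 by a single bond. The alkene `[CH2:7]=[CH:6]C1CCC1` has its double bond between C6 and C7. C7 is a terminal methylene carbon with two hydrogens. C6 bears one hydrogen and a cyclobutyl group, a saturated ring of four carbons that has no bond on the list of changes. The new bonds pair the ends of the chain with the ends of the alkene: the carbon end C3 is bonded to the methylene carbon C7, and the nitrogen end N8 to the ring-bearing carbon C6. C3-N5 drops to a double bond, and C7-C6 drops to a single bond. N5-N8 is drawn single on both sides of the arrow, and the product shows no formal charges. The product `[CH:3]1=[N:5][NH:8][C@@H:6](C2CCC2)[CH2:7]1` contains a new ring of five atoms, C6, N8, N5, C3 and C7, attached to the intact cyclobutyl group. In it C7 is a ring methylene, and C6 is a stereocentre, drawn in one configuration, bearing hydrogen, the cyclobutyl group, N8 and C7. Geometries from B3LYP-D3(BJ)/def2-SVP; on them electronic energies in the gas phase, barriers from the separated molecules. At B3LYP-D3(BJ)/def2-SVP this step's barrier is 3.6 kcal/mol, at B3LYP-D3(BJ)/def2-TZVP 5.9 kcal/mol: a move by +2.3 kcal/mol. The class's own record, 173 steps computed alike: a median move of +2.6 kcal/mol, eight of ten from +2.1 kcal/mol to +3.9 kcal/mol: this step lies inside that span. The barrier at B3LYP-D3(BJ)/def2-SVP with the class's median added came within 1.3 kcal/mol of the barrier at B3LYP-D3(BJ)/def2-TZVP in eight of ten or more of these steps: allow for as much on a next step of the class. This step's own sum, 6.2 kcal/mol, misses its barrier at B3LYP-D3(BJ)/def2-TZVP by 0.3 kcal/mol: within the allowance.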